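What could the forecaster see? It had the structures, the bonds that change, the level and the medium, and it had no number of the calculation. The reaction as drawn is `C[C@]12[CH2:5][C@@H:4]([C@H]([C@@H](OC3=C(C2=O)C(=O)OC3=C)C1)O)[O:2][C:1](=[O:7])C>>O=C1OC(=C)C2O[C@@H]3[C@H](O)[CH:4]=[CH:5][C@@](C)(C3)C(=O)C=21.C[C:1]([OH:7])=[O:2]`. This is a loss of acetic acid from an acetate. In the reactant, C4 carries the acetate through O2, with C1 as the acetate's carbonyl carbon and O7 as its carbonyl oxygen. C5 is the neighbouring methylene carbon and bears H5. In the products, C5 and C4 are joined by a double bond, C1-O2 has become double, C1-O7 has become single and O7 bears the former H5. The drawing shows O7-H5 forming, C4-O2 breaking and C5-H5 breaking. What it cannot show is how high the step stands or how long the changing bonds are at the saddle point.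

The forecaster pictured O7 reaching across to take H5 from C5 in one concerted act. It reasoned that C4 would take on partial positive character and the acetate partial negative character. The forecaster judged the height against simple secondary acetates. It thought that a secondary C4 would help a little. The forecaster argued that the hydroxyl group beside C4 should disfavour that charge. It reasoned that a contact between hydroxyl and acetate might offset part of this, so it expected only a slight net increase. The forecaster expected no help at C5 because no activating group would acidify H5. It also expected a small cost from forming the ring alkene inside the bridged frame. The forecaster concluded with a single figure for the height.

For H5, the forecaster expected a clearly stretched carbon-hydrogen bond at the saddle point. It reasoned that the carbonyl oxygen would pull the proton strongly because the C4-O2 cleavage would make that oxygen more anionic. It expected the two distances to lie close together, with O7-H5 the slightly longer.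

A height needs its terms fixed: gas-phase electronic energy is meant, counted from the minimum on the reactant side. OrbMol v2 (a neural network potential) yielded the geometries and energies. The potential imitates ωB97M-V with def2-TZVPD. Each electronic energy includes a correction from a small network trained on similar steps at the potential's target DFT level.

So how high does the step stand? The calculation assigns a 49.3 kcal/mol barrier. The blind guess of 50.0 kcal/mol for the barrier proved 0.7 kcal/mol too high. And how do the two sides of the drawn step compare? Here the computation returns an energy change of 5.6 kcal/mol between the path's two minima, where the products stay together as one complex. One starting conformer stands behind the barrier.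

Now the geometry. GFN2-xTB provided the Wiberg bond orders. Begin with the bond to O2, where computed geometries give C4-O2 measuring 1.45 Å at the reactant end of the path and C4-O2 at 2.04 Å in the transition structure. How much bonding remains there, and what of the two ring carbons? The computed structure has a C4-O2 bond order of 0.29 and a C5-C4 bond order of 1.40. Inside the acetate unit one reads a C1-O7 bond order of 1.43 and an O2-C1 bond order of 1.47.

Then there is H5, with two bonds to question. On the carbon side, the calculation shows C5-H5 measuring 1.09 Å in the path's first minimum and C5-H5 at 1.30 Å at the saddle. The guess of 1.29 Å for C5-H5 turned out 0.01 Å too short. That bond carries a C5-H5 bond order of 0.45. The oxygen side shows an O7-H5 bond order of 0.33. For its length, the calculation sets O7-H5 at 0.98 Å at the path's end beside O7-H5 measuring 1.35 Å at the saddle point. The guess of 1.32 Å for O7-H5 turned out 0.03 Å too short. Electronic energies contain no zero-point energy, while a hydrogen moves in this step.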